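`O=[C:5]1[N:6]=[C:1](O)O[CH2:9]1`

Which bonds have to be made and broken at C9, C1 and C5? Read them off the reaction as drawn: `O=[C:5]1[N:6]=[C:1](O)O[CH2:9]1>>O=[C:5]=[N:6][C:1]1(O)O[CH2:9]1`. In this step, as in every member of its class, a carbon-carbon bond forms, a carbon-carbon bond breaks, a carbon-nitrogen single bond becomes a double bond and a carbon-nitrogen double bond becomes a single bond; the members are steps that start from one molecule, all from two public data sets and recomputed here. Membership goes by the changing bonds and by which of them share an atom, not by what else the molecule bears; the largest member has 10 non-hydrogen atoms.

What is the reactant? It is a ring of five atoms: C5, N6, C1, the ring oxygen and C9. C5 carries a carbonyl oxygen and has a single bond to N6. C1 carries a hydroxyl group, has a double bond to N6 and a single bond to the ring oxygen. C9 is a methylene carbon, bonded to the ring oxygen and to C5.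

Where does the change lie? You can name it bond by bond. C9-C5 breaks and C9-C1 forms. C5-N6 rises to a double bond, and C1-N6 drops to a single bond.

And what is new in the product? C9-C1 closes a ring of three atoms: C1, C9 and the ring oxygen. C1 now bears four single bonds, to the hydroxyl group, the ring oxygen, C9 and N6. C5 now bears two double bonds, one to its oxygen and one to N6, which makes an isocyanate group attached through N6 to C1.

One level throughout, B3LYP-D3(BJ)/def2-SVP, gas phase, geometries and harmonic frequencies included; in this class one molecule passes through the saddle point; each barrier is taken from the minimum at the reactant end of the path. To the electronic barrier is added the change in zero-point energy, the energy that a molecule's vibrations keep even at absolute zero. The electronic barrier of this step, 76.7 kcal/mol, becomes 73.7 kcal/mol with zero-point energy: the correction amounts to -3.0 kcal/mol. 139 of this class's steps give a median correction of -2.6 kcal/mol; their middle four fifths span -3.7 kcal/mol to -1.7 kcal/mol; the step told here lies inside that range. With 2.6 kcal/mol taken off, the electronic barrier met the barrier with zero-point energy within 1.1 kcal/mol in at least four of five counted steps; the same serves for a further step of the class. 76.7 kcal/mol less 2.6 kcal/mol leaves 74.1 kcal/mol; computed: 73.7 kcal/mol; the gap, 0.4 kcal/mol, lies inside the margin.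

How often such an estimate holds was counted on some computed cases of the class; for further cases it may hold less often.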